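Bonds first. Reading `CC(C)(C)c1cc(NC(=O)Nc2ccc(-c3cn4ccc([C:1]#[CH:6])cc4n3)cc2)no1.COc1ccc([N:7]=[N+:4]=[N-:9])cc1>>COc1ccc(-[n:7]2[cH:6][c:1](-c3ccn4cc(-c5ccc(NC(=O)Nc6cc(C(C)(C)C)on6)cc5)nc4c3)[n:9][n:4]2)cc1`, I see that C6-N7 forms and C1-N9 forms. I find no bond that breaks. In the reactants, C6 and N7 share no bond, and C1 and N9 share none either. C6 is the terminal alkyne carbon and carries the hydrogen. C1 is the inner alkyne carbon and carries the fused bicyclic ring. N7 is the azide nitrogen on the anisyl ring, N9 is the terminal azide nitrogen, and N4 sits between them.

The reaction is a cycloaddition of an azide to a terminal alkyne that gives the 1,4-triazole.

The product holds a new five-membered ring. In that ring, N4 is bonded to N7 and N9, and C6 is bonded to C1. The urea and the tert-butyl group sit on the substrate, several bonds from C1. I leave them aside.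

Now I list what is open. How long are C6-N7 and C1-N9 at the saddle point? Which of them is longer? How much bond order does each carry there? What has become of C6-C1, N7-N4 and N4-N9? How large is the barrier, and where does the step finish? Geometries and energies rest on a neural network potential, OrbMol v2. The potential imitates ωB97M-V with def2-TZVPD. Geometries and energies both include a correction from a small network trained on similar steps at the potential's target DFT level.

I take the lengths. C1-N9 in the transition structure, 2.20 Å, is longer than C6-N7, 2.10 Å. Beside these I set C6-N7 measuring 1.35 Å at the product end of the path and C1-N9 measuring 1.36 Å at the end of the path.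

Next, the bond orders. GFN2-xTB provided the Wiberg bond orders and the charges. For the new contacts I find a C6-N7 bond order of 0.25 in the transition state and a C1-N9 bond order of 0.23. What about the alkyne link? It has a C6-C1 bond order of 2.54. And the azide chain? There I find an N7-N4 bond order of 1.43 and an N4-N9 bond order of 2.10.

The energy comes last. Here is my convention: barriers are counted from the partners' complex, in gas-phase electronic energy. For the climb to the transition state, I write down an activation barrier of 24.0 kcal/mol. The whole step closes with an energy of reaction of -69.5 kcal/mol, from start to end of the path. The start is one located arrangement of the partners, in one conformer, which need not be the lowest.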